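The step as drawn: `[Pd+:5]<-1(<-[n:3]2c(cccc2)C2=[N:1]1C(C)(CO2)C)[CH2:4][CH2:6]c1[nH]c2c(OCc3ccccc3)nc(N)nc2n1>>[PdH+:5]<-1<-2(<-[CH:6](c3[nH]c4c(nc(N)nc4n3)OCc3ccccc3)=[CH2:4]1)<-[n:3]1ccccc1C1=[N:1]2C(C)(C)CO1`

Starting at the phenyl ring, a methylene and an oxygen lead to the six-membered ring of a purine, which also bears an amino group; the fused five-membered ring joins C6 through its carbon between two nitrogens, and C6 is bonded to C4, which is bonded to Pd5. At the start Pd5 bears a pyridine-oxazoline, its five-membered ring bearing two methyl groups on the carbon beside N1. At the start H6 and C6 are held by Pd5 in an agostic contact, which the drawing does not show. In the drawing Pd5-H6 forms while C6-H6 breaks; C6 joins Pd5 as part of the bound alkene. The step is the loss of a beta hydrogen from a cationic palladium alkyl to the metal. The complex is a cation with one charge, computed without a counterion. The source of the energies and structures is a neural network potential, OrbMol v2.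

A forecaster was given a note on the starting form, the drawing and the kind of step, and no number. The forecaster reasoned that the start was already an agostic cation, with H6 on the metal while still bonded to C6, which had paid for much of the bond-breaking distortion; what remained was a short slide of H6 from C6 onto Pd5, with no ligand lost and no vacant site to create, and the barrier was taken to be small. C4 was held to stay opposite N3, which placed H6 opposite N1, the weaker-donating, less demanding position for a hydride, and the ligand, a modest donor, left the cationic metal electrophilic enough to take H6 readily, while the two methyl groups, mistakenly taken to be near that site though they flank the site of C4, were thought to add slight crowding of little consequence. The electron-rich ring on C6 was thought to stabilise the partial positive charge building there as H6 left with its electrons, trimming the barrier, and its bulk and conjugation to favour the developing alkene, though the hydride-alkene product was still placed slightly above the agostic form. That put the saddle point somewhat late and flat, with Pd5-H6 almost a full hydride bond and C6-H6 greatly stretched yet short of complete cleavage.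

At the start C4 stands across Pd5 from N3, at the end the former H6 from N1, and no rearranged form was computed. OrbMol v2 approximates ωB97M-V/def2-TZVPD; a small network trained at this level on similar steps corrected the electronic energies. The electronic energies include no zero-point energy, while a hydrogen moves in this step. Gas-phase electronic energy is meant, measured from the first minimum. The computation shows an activation barrier of 3.5 kcal/mol. The barrier rests on one starting conformer. For the barrier the guess came to 5.0 kcal/mol, 1.5 kcal/mol too high. The step ends 1.0 kcal/mol below its start.

Pd5-C6 is 2.26 Å in the starting form and 2.20 Å at the top of the barrier. Pd5-C4 measures 2.07 Å at the top of the barrier, against 1.99 Å in the starting form and 2.19 Å in the final form. In the starting form Pd5-N3 is 2.19 Å, at the top of the barrier 2.15 Å, in the final form 2.10 Å. Pd5-N1 reads 2.14 Å at the top of the barrier, against 2.07 Å in the starting form and 2.23 Å in the final form. C4-C6 moves from 1.48 Å in the starting form to 1.41 Å at the top of the barrier and to 1.37 Å in the final form. Pd5-H6 moves from 1.54 Å at the top of the barrier to 1.51 Å in the final form. For Pd5-H6 at the saddle point the guess came to 1.57 Å, 0.03 Å too long. C6-H6 goes from 1.22 Å in the starting form to 1.68 Å at the top of the barrier. For C6-H6 in the transition state the forecast was 1.50 Å, 0.18 Å too short.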